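`c1(cc(nc2c1cc(cc2)OC)C)[O:10][C@@H:7](c1ccccc1)[C:14](=[O:11])[NH:9][c:8]1[cH:12]c(C)cc(C)c1`

A: A central benzene ring holds two phenyl rings at a distance, the first through a ketone carbonyl, the second through an oxygen and a methylene, and it also carries a carboxylic acid and a trifluoroacetyl amide: `c1(C(=[O:5])c2ccccc2)[c:3]([NH:1][C:4](=[O:2])C(F)(F)F)cc(cc1OCc1ccccc1)C(=O)O`, compound P.

B: Mine starts from a quinoline, a benzene ring fused to a pyridine ring, with a methoxy group on the benzene part and a methyl group beside the ring nitrogen. The pyridine part bears O10, and O10-C7 leads to a carbon that holds a phenyl ring and C14. Through N9, the amide reaches a benzene ring with methyl groups at both meta positions: `c1(cc(nc2c1cc(cc2)OC)C)[O:10][C@@H:7](c1ccccc1)[C:14](=[O:11])[NH:9][c:8]1[cH:12]c(C)cc(C)c1`, compound Q.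

A: What moves in each?

B: The step, each time, is a rotation around the carbon-nitrogen bond in an N-aryl amide.

A: Both axes join a carbonyl carbon to a nitrogen that holds a hydrogen and an aromatic ring. They part at the neighbours. C4 carries a trifluoromethyl group, whereas C14 carries C7, a stereocentre with oxygen and phenyl on it. In compound P, the ring carbon next to C3 holds the benzoyl group with O5. In compound Q, O10 sits on C7, directly beside C14, and both ring carbons next to C8 carry hydrogen.

B: What supplied the numbers?

A: OrbMol v2 (a neural network potential) yielded the energies and structures.

B: Take compound P first. In the form it leaves C3 of compound P stands on the side of O2, and in the form it reaches H1 does. C4-N1 of compound P is 1.35 Å in the form it leaves, 1.44 Å in the transition structure and 1.36 Å in the form it reaches. At the saddle point H1···O5 of compound P comes to 3.9 Å; it is 1.9 Å in the form it leaves and 2.3 Å in the form it reaches. C3-N1 of compound P turns as well on the way.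

A: And its energy profile?

B: Counting starts at the first minimum, with gas-phase electronic energy. The path climbs to a saddle point 20.6 kcal/mol above the start for compound P. A single starting conformer stands behind each barrier. The second minimum of compound P sits 5.2 kcal/mol above the first.

A: Now compound Q. The side of O11 of compound Q is held by H9 in the form it leaves and by C8 in the form it reaches. The torsion angle O11-C14-N9-H9 of compound Q moves from about -5° through 96° at the saddle point to about 180°. The dihedral angle O11-C14-N9-C8 of compound Q is about 175° in the form it leaves, -125° at the saddle and about -15° in the form it reaches. At the transition state H9 and C8 of compound Q straddle the carbonyl plane and lean away from O11. In the form it leaves C14-N9 of compound Q is 1.35 Å, at the transition state 1.43 Å, in the form it reaches 1.36 Å. C14-O11 of compound Q reads 1.20 Å in the transition structure, against 1.22 Å in the form it leaves and 1.21 Å in the form it reaches. C14-C7 of compound Q stays at 1.54 Å throughout. In the form it leaves the sum of the three bond angles at N9 of compound Q is 360°, at the saddle point about 345°, in the form it reaches 357°. The distance H9···O10 of compound Q moves from 3.8 Å through 3.4 Å in the transition state to 2.2 Å. A turn about N9-C8 of compound Q comes with the motion. The twist about N9-C8 (zero when flat) of compound Q goes from about 70° in the form it leaves to about 60° at the transition state and to about 25° in the form it reaches.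

B: The same count gives a barrier of 15.3 kcal/mol for compound Q and 12.4 kcal/mol for the reverse step of compound Q. Counted from the start, the final form of compound Q is 2.9 kcal/mol higher.

A: Where do the numbers come from at bottom?

B: OrbMol v2 approximates ωB97M-V/def2-TZVPD.

A: How do the barriers compare?

B: From compound Q to compound P the barrier goes up by 5.3 kcal/mol.

A: Look back at the drawings. These molecules differ in more than the groups next to the axis.

B: A last word on the paths. A single saddle point was found for each molecule, and more may exist.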